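Student: What happens between these two molecules, and what should I allow for in the barrier of this step?

Tutor: Start with the drawing, `C[C:4]#[CH:9].C1COC([S:3][OH:8])O1>>C[C:4](=[CH2:9])[S@:3](C1OCCO1)=[O:8]`. In the alkyne, a methyl group sits on C4, and C9, the other end of the triple bond, carries one hydrogen of its own. In the second molecule, S3 is bonded to O8 and to a carbon of a five-membered ring, and that carbon stands between the ring's two oxygen atoms. O8 carries H8. As drawn, from left to right, this step is a syn addition of a sulfenic acid to an alkyne over five centres, giving the vinyl sulfoxide.

Two new bonds form, C9-H8 and C4-S3, and O8-H8 breaks. The triple bond C9-C4 becomes a double bond, with C9 as its methylene end bearing H8, and C4 now bears S3 as well as the methyl group. O8, now without its hydrogen, is drawn doubly bonded to S3, and S3 is drawn with a defined configuration in the product, `C=C(C)[S@@](=O)C1OCCO1`.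

Barriers from the separated molecules, in electronic energy, in the gas phase, on geometries optimised at B3LYP-D3(BJ)/def2-SVP. This step's barrier is 14.3 kcal/mol at B3LYP/def2-SVP and 8.4 kcal/mol at B3LYP-D3(BJ)/def2-SVP: it moves by -5.9 kcal/mol. The moves of 338 steps computed alike in its class have the median -6.4 kcal/mol; eight of ten of those steps lie between -9.1 kcal/mol and -5.1 kcal/mol: this step lies inside that span. The barrier at B3LYP-D3(BJ)/def2-SVP of a next step computed alike is estimated by its barrier at B3LYP/def2-SVP with the class's median added, give or take 2.7 kcal/mol: of the steps counted, eight of ten or more bear that out. Before anything is added, this step's two barriers stand 5.9 kcal/mol apart; after the median is added the sum, 7.9 kcal/mol, stands 0.5 kcal/mol away, within the allowance. This step is itself among the 338 steps counted.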